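`Brc1ccc([CH2:3][OH:4])cc1.C1CC[C:5](=[O:8])C1`

H3-C5 forms, H4-O8 forms, H3-C3 breaks and O4-H4 breaks in `Brc1ccc([CH2:3][OH:4])cc1.C1CC[C:5](=[O:8])C1>>Brc1ccc([CH:3]=[O:4])cc1.C1CC[CH:5]([OH:8])C1`.

The step drawn here, read from left to right, is an uncatalysed transfer of two hydrogens from an alcohol to a carbonyl group.

The alcohol is para-bromobenzyl alcohol: a benzene ring with bromine on one carbon and, opposite it, the carbon C3. Besides that ring carbon, C3 carries O4, the named hydrogen H3 and one further hydrogen, while O4 carries H4. The partner is cyclopentanone, a five-membered carbon ring. Its carbonyl carbon C5 holds O8 by a double bond and has two methylene groups as neighbours. All four species are neutral as drawn.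

H3 passes from C3 to C5, and H4 passes from O4 to O8. The two hydrogens leave a directly bonded pair of atoms, C3 and O4, and arrive on another directly bonded pair, C5 and O8. C3-O4 rises to a double bond, which gives para-bromobenzaldehyde. C5-O8 drops to a single bond, which gives cyclopentanol, with O8 now a hydroxyl oxygen. The number of neighbours at C3 goes from four to three, and at C5 from three to four.

Nothing was optimised in a solvent model: the gas-phase geometries are kept, and the energy in such a model is computed on them as they are; each barrier stands above the separated molecules; the level is B3LYP-D3(BJ)/def2-SVP throughout, and the kind of energy is electronic.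

For this step the calculation gives a barrier of 19.5 kcal/mol in the gas phase and of 21.1 kcal/mol in a conductor-like polarizable continuum model of toluene, a shift of +1.6 kcal/mol with the change of medium.

Looking at all 249 counted steps of this class, the same change of medium shifts the barrier by +1.4 kcal/mol in the median, and by +1.0 kcal/mol to +1.7 kcal/mol in eight of ten; this step is one of the counted; it lies within that span.

For a further step that belongs to this class, the barrier in the conductor-like model of toluene is estimated as the one in the gas phase plus 1.4 kcal/mol, plus or minus 0.4 kcal/mol, the farthest that the span runs from its median; the margin takes up the spread of the shift: how near a continuum model comes to a real solvent is another matter.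

Worked through for this step, 19.5 kcal/mol plus 1.4 kcal/mol equals 20.9 kcal/mol; the calculation in the conductor-like model of toluene gives 21.1 kcal/mol; the gap, 0.2 kcal/mol, lies inside the margin; with nothing added the gap would be 1.6 kcal/mol. B3LYP-D3(BJ)/def2-SVP puts this step's gas-phase barrier too low: on the same geometries ωB97M-V/def2-TZVP gives 28.9 kcal/mol.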